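The forecaster's first thought concerned the rings in the drawn reaction. The reaction as drawn is `C[C:9]1=[C:7](N)C[N:1](C)[C:6](N)=N1>>C[C:9]1([C:7]2(N)C[N:1]2C)N=[C:6]1N`. The reactant is one six-membered ring. N1 carries a methyl group and stands between C6 and a methylene, and that methylene leads on to C7. C6 bears an amino group and is double-bonded to the ring nitrogen, while C7 bears an amino group and is double-bonded to C9, which carries a methyl group and is bonded to the same ring nitrogen. In the product, N1, the methylene and C7 make up one three-membered ring, and C6, C9 and the ring nitrogen make up another. The two rings are joined by C7-C9. Reading the two drawings against each other, N1-C6 breaks, N1-C7 and C6-C9 form, and C7-C9 drops to a single bond.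

The forecaster reasoned that two three-membered rings would be costly to build. It thought that the reactant would give up the conjugation of its guanidine and enamine units. The forecaster expected the amino groups on C6 and C7 to raise the barrier, since they would stabilise the open units better than the closed ring carbons. It reasoned that the methyl group on C9 would make that carbon a poorer acceptor for C6, but it probably mistook the polarity, since the enamine carbon C9 is the likelier electron donor and the guanidine carbon C6 the likelier acceptor. The forecaster judged that no low-energy pericyclic route was on offer. It concluded that the step should be a forced isomerisation, strongly uphill. For so uphill a step the transition state should resemble the product. N1-C6 should be largely broken, while N1-C7 should be close to its final length and still noticeably long. The forecaster guessed a figure for the barrier and a distance for each of these two bonds, and it expected a late transition state.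

The energies come first. Unless something else is named, an energy here is an electronic energy at ωB97M-V/def2-TZVP on geometries from B3LYP-D3(BJ)/def2-SVP in the gas phase, and a barrier is counted from the minimum at the reactant end of the path. Between the two ends of the path lies a 55.4 kcal/mol reaction energy in electronic energy between the minima at the two ends of the path at ωB97M-V/def2-TZVP//B3LYP-D3(BJ)/def2-SVP in the gas phase. For the climb the calculation gives a barrier of 91.2 kcal/mol in electronic energy above the minimum at the reactant end of the path at ωB97M-V/def2-TZVP//B3LYP-D3(BJ)/def2-SVP in the gas phase. The blind forecast of 72.0 kcal/mol for the barrier in electronic energy above the minimum at the reactant end of the path at ωB97M-V/def2-TZVP//B3LYP-D3(BJ)/def2-SVP in the gas phase was 19.2 kcal/mol too low.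

The distances come next, beginning with the two bonds at N1. For the bond that closes the ring at N1, the optimised path has an N1-C7 distance of 1.48 Å at the product end of the path and an N1-C7 distance of 2.27 Å at the transition state. The forecast of 1.85 Å for N1-C7 was 0.42 Å too short. The bond that breaks starts from an N1-C6 distance of 1.38 Å at the reactant end of the path and stands at an N1-C6 distance of 2.17 Å at the transition state. The forecast of 2.10 Å for N1-C6 was 0.07 Å too short, which counts as a hit. For the bond that closes the second three-membered ring, the computed path has a C6-C9 distance of 1.44 Å at the product end of the path and a C6-C9 distance of 1.49 Å at the transition state.

The path runs in one stage. The vibrational analysis shows a single imaginary frequency of 317i cm-1. N1-C6 makes up 84% of the stretching of the three forming and breaking bonds in the imaginary mode, while N1-C7 makes up 10% of the stretching of the three forming and breaking bonds in the imaginary mode. C6-C9 makes up 7% of the stretching of the three forming and breaking bonds in the imaginary mode.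

Charges and bond orders remain, and the charges are IAO charges and the bond orders are of Wiberg's kind, in the IAO basis, at B3LYP-D3(BJ)/def2-SVP. At the nitrogen in question the calculation has a charge of -0.18 e on N1 at the reactant end of the path and a charge of -0.48 e on N1 at the transition state. The two amino-bearing carbons come next. One shows a charge of 0.33 e on C6 at the reactant end of the path and a charge of 0.29 e on C6 at the transition state. The other shows a charge of 0.04 e on C7 at the reactant end of the path and a charge of 0.23 e on C7 at the transition state.

The optimised structure has C6-C9 with a bond order of 0.84, N1-C7 with a bond order of 0.19 and N1-C6 with a bond order of 0.29. Beside these stands C7-C9 with a bond order of 1.09. C6-C9 has made 87% of its change in bond order, and N1-C7 has made 19% of its change in bond order. N1-C6 has made 76% of its change in bond order. On average the three forming and breaking bonds stand at 61% of their change in bond order. Along the path N1-C7 lags behind C6-C9, and along the path N1-C7 lags behind N1-C6. The blind forecast that the transition state would be late holds: this is a late transition state.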